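In `FC(F)(F)O[CH2:5][C:1][Cl:7]>>FC(F)(F)O/[CH:5]=[CH:1]/[Cl:7]`, the bond to be made is H5-C1 and the bond to be broken is H5-C5. As drawn, from left to right, this step is a 1,2-shift of hydrogen in a singlet carbene. The reactant is a carbene whose divalent carbon, C1, is bonded to two atoms only: Cl7 and C5. Its neighbour C5 is a saturated carbon with four partners: C1, the oxygen of a trifluoromethoxy group, H5 and a further hydrogen. The product is a chlorinated vinyl ether, an alkene with the trifluoromethoxy group on C5 and Cl7 on C1; each alkene carbon carries one hydrogen, and the drawing places the oxygen and the chlorine trans across the double bond. C5-C1, a single bond in the reactant, rises to a double bond. All energies are electronic energies in the gas phase; reaction energies are differences between the reactant and the product, each at its lowest located minimum; only the level of the energy changes: the geometries are those of B3LYP-D3(BJ)/def2-SVP. This step's reaction energy is -59.3 kcal/mol at B3LYP-D3(BJ)/def2-SVP and -57.1 kcal/mol at B3LYP-D3(BJ)/def2-TZVP, a shift of +2.2 kcal/mol. In this class, with 117 steps counted, the shift has a median of +1.5 kcal/mol, eight of ten from +0.7 kcal/mol to +2.2 kcal/mol; among those counted, this step lies at the upper end of that span. For a further step of this class, the estimate of the reaction energy at B3LYP-D3(BJ)/def2-TZVP is the value at B3LYP-D3(BJ)/def2-SVP plus 1.5 kcal/mol, usually to within 0.8 kcal/mol (how far the span above reaches from its median); it is the shift's spread that the margin measures: how near either level comes to the true value is another matter. Worked on this step, -59.3 kcal/mol plus 1.5 kcal/mol makes -57.8 kcal/mol; the value computed at B3LYP-D3(BJ)/def2-TZVP is -57.1 kcal/mol; 0.7 kcal/mol apart, inside the margin.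

How often such an estimate holds was counted on some computed cases of the class; for further cases it may hold less often.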